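Student: How high is the barrier when the isocyanate slips into the bond between the alkene carbon and the carboxyl carbon of the acid, and what does the transition state look like?

Tutor: Let us start where a forecaster started who saw the structures and nothing else. The forecaster pictured the step as an insertion in which the carboxyl carbon would migrate as an acyl group from the alkene carbon to the isocyanate nitrogen. It reasoned that a four-centre exchange of a single bond across a double bond should be among the hardest ways to move bonds. The forecaster argued that the migrating carbon would overlap poorly with both of its neighbours at once. It thought that a polar route in separate steps would be unavailable. The forecaster mistook the alkene carbon, which is itself vinylic, for one that bears a vinyl group, and judged that such a group could soften the climb by steadying whatever charge or radical character might develop there. It expected, on the other side, that the carboxyl group would be a heavy group to move and that its conjugation with the alkene would be lost on the way. From this balance the forecaster concluded that the barrier should be high. The forecaster reasoned that the exchange of bonds should release some energy, so that the transition state would be central. On the lengths, it expected the new carbon-carbon contact to be the longer of the two forming bonds. It thought that a nucleophilic nitrogen attacking an electrophilic acyl carbon should give the shorter contact.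

Now to the molecules themselves. The names first: partner A is `C=[C:6](C)[C:4](=O)O`, which bears C4 and C6, and partner B is `C[N:9]=[C:5]=O`, which bears C5 and N9. Reading the drawn structures, C5-C6 forms, N9-C4 forms, and C4-C6 breaks. The four reacting atoms, C6, C5, N9 and C4, make up a ring of four atoms at the transition state. The product is `C=C(C)C(=O)N(C)C(=O)O`, where the nitrogen carries its methyl group, the new acyl group and the carboxyl group.

Take the geometry of the saddle point one bond at a time. For the carbon-carbon contact the optimised structure has a C5-C6 distance of 1.96 Å at the transition state. The forecast of 2.15 Å for C5-C6 was 0.19 Å too long. The nitrogen and the carboxyl carbon come next, and here the calculation finds an N9-C4 distance of 1.57 Å. On this second contact, the forecast of 2.00 Å for N9-C4 was 0.43 Å too long. The bond that is given up appears with a C4-C6 distance of 1.67 Å, set against a C4-C6 distance of 1.49 Å at the reactant end of the path.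

Lengths are one measure of how far the bonds have come, and bond orders are another. A word on definitions: the charges are IAO charges and the bond orders are of Wiberg's kind, in the IAO basis, at B3LYP-D3(BJ)/def2-SVP. Among the two forming bonds, the bond order of N9-C4 at the transition state, 0.70, is larger than that of C5-C6, 0.36. Counted as progress, C5-C6 has made 37% of its change in bond order at the transition state, and N9-C4 has made 65% of its change in bond order. For the breaking bond, C4-C6 has made 28% of its change in bond order. Over the whole set, the three forming and breaking bonds have made 43% of their change in bond order on average. As to where the saddle point lies along the path, the blind forecast that the transition state would be central holds: the transition state is central.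

What remains is your question about the height. The convention comes before any energy: what follows is electronic energy at M06-2X/def2-TZVP on geometries from B3LYP-D3(BJ)/def2-SVP in the gas phase wherever nothing else is named, with each barrier counted from the complex of the two partners. Bending the two molecules into shape has its price, and the electronic distortion energy of partner A at B3LYP-D3(BJ)/def2-SVP in the gas phase, 37.0 kcal/mol, is larger than that of partner B, 30.6 kcal/mol. Against that cost the computation sets an electronic interaction energy of -9.7 kcal/mol between the two distorted partners at the transition state at B3LYP-D3(BJ)/def2-SVP in the gas phase. Between the two ends of the path there is a reaction energy in electronic energy between the minima at the two ends of the path at M06-2X/def2-TZVP//B3LYP-D3(BJ)/def2-SVP in the gas phase that comes to -10.0 kcal/mol. The climb itself comes out as a barrier of 67.1 kcal/mol in electronic energy above the complex of the two partners at M06-2X/def2-TZVP//B3LYP-D3(BJ)/def2-SVP in the gas phase. Regarding that height, the blind forecast of 55.0 kcal/mol for the barrier in electronic energy above the complex of the two partners at M06-2X/def2-TZVP//B3LYP-D3(BJ)/def2-SVP in the gas phase was 12.1 kcal/mol too low.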